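In `C/[N:9]=[CH:5]/[CH-:3][N+:7]#[C:1]c1cccnc1>>C[n:9]1[cH:5][cH:3][n:7][c:1]1-c1cccnc1`, the one bond that has to be made is C1-N9, and no pair of atoms in the drawing has its bond broken. The step drawn here, read from left to right, is a ring closure of a C-imidoyl nitrile ylide to an imidazole. The reactant `C/[N:9]=[CH:5]/[CH-:3][N+:7]#[C:1]c1cccnc1` is an open chain of five atoms, running from C1 through N7, C3 and C5 to N9. At one end stands C1, which carries a pyridine ring joined through a ring carbon and is triply bonded to N7. At the other end stands N9, which carries a methyl group and is doubly bonded to C5. The formal charges lie inside the chain: plus on N7, minus on C3. C3 and C5 each bear one hydrogen, and C3-C5 is drawn as a single bond. In the product `C[n:9]1[cH:5][cH:3][n:7][c:1]1-c1cccnc1`, C1-N9 closes a five-membered ring, an imidazole with no formal charges. C3-C5 rises to a double bond, C5-N9 drops to a single bond, and C1-N7 is drawn double. N9 now bears the methyl group and two ring bonds, and C1 bears the pyridine ring between the two ring nitrogens. Gas phase, electronic energies, barriers from the reactant at its lowest located minimum; the geometries come from B3LYP-D3(BJ)/def2-SVP. 2.6 kcal/mol at M06-2X/def2-TZVP, 3.4 kcal/mol at ωB97M-V/def2-TZVP: this step's barrier moves by +0.8 kcal/mol between the two. In its class the 77 steps computed alike have a median move of -1.3 kcal/mol; eight of ten are found in the span from -1.8 kcal/mol to +0.8 kcal/mol: this step lies at the upper edge of that span. The steps scatter around the class's median move, -1.3 kcal/mol, by more than its size, so mind the allowance first; the ωB97M-V/def2-TZVP barrier of a next step computed alike is estimated from its M06-2X/def2-TZVP barrier by adding the class's median, and 2.1 kcal/mol is the allowance: of the steps counted, eight of ten or more bear that out. This step's own barriers, 2.6 kcal/mol at M06-2X/def2-TZVP and 3.4 kcal/mol at ωB97M-V/def2-TZVP, differ by 0.8 kcal/mol; counting the median in, the sum is 1.3 kcal/mol, the distance 2.1 kcal/mol: within the allowance; on this step the median added makes the miss larger, not smaller. This step is itself among the 77 steps counted.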